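A: The forecaster could see the drawn structures, the bonds that change, the level and the medium. It saw no number of the calculation. The step is `C=[CH:5][C@@H:6](C)[C:4](=O)[O:8]C>>C[CH:6]=[C:4]=O.C=[CH:5][O:8]C`.

B: Read the drawing for me.

A: The reactant is `C=[CH:5][C@@H:6](C)[C:4](=O)[O:8]C`, the products are `C[CH:6]=[C:4]=O` and `C=[CH:5][O:8]C`. C6 carries a methyl group, the vinyl carbon C5 and the ester carbon C4. O8 is the methoxy oxygen on C4. C6-C5 breaks. C4-O8 breaks. C5-O8 forms. C6-C4 rises to a double bond. The reacting atoms C5, C6, C4 and O8 make a ring of four atoms at the transition state.

B: How did the forecaster get from there to a height?

A: The forecaster reasoned that the orbitals of such a four-membered array could hardly all overlap well at once, so the barrier should be high. It mistakenly thought that the vinyl double bond could spread charge building on C5, but C5 is vinylic, not allylic, and its σ bond to C6 lies outside the π system in the reactant. It thought that the methyl group on C6 and the lone pairs on O8 would help too. The forecaster reasoned that these effects would trim the barrier and would leave its character unchanged.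

B: And the look of the saddle point?

A: The forecaster judged that the two products would be much less stable than the ester, so the step should be strongly uphill. From that it expected a transition state resembling the products. The breaking bonds should then be well stretched, and the new carbon-oxygen bond should be largely made. It expected C5-O8 to be somewhat shorter than C4-O8.

B: Then the geometry, please.

A: The calculation gives C5-O8 at 1.65 Å and C6-C5 at 2.06 Å and C4-O8 at 1.69 Å at the transition state.

B: Lengths alone say little about how much of each bond is there. What are we counting in?

A: For that, the charges are IAO charges and the bond orders are of Wiberg's kind, in the IAO basis, at B3LYP-D3(BJ)/def2-SVP on the data set's geometries. The calculation gives a C5-O8 bond order of 0.62 at the transition state, a C6-C5 bond order of 0.40 and a C4-O8 bond order of 0.53. For the bond inside the ketene it gives a C6-C4 bond order of 1.27.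

B: And as shares of each bond's change?

A: By the calculation, C5-O8 has made 57% of its change in bond order, and C6-C5 has made 60% of its change in bond order. For the ester bond, C4-O8 has made 51% of its change in bond order. Over the set, on average the three forming and breaking bonds stand at 56% of their change in bond order, and the calculation gives a synchronicity of 0.95 at the transition state.

B: Where does the charge sit in the ring?

A: The calculation puts a charge of 0.48 e on C4 at the transition state and a charge of -0.31 e on O8. On the two carbons of the breaking bond it puts a charge of -0.27 e on C6 and a charge of 0.06 e on C5.

B: Now the energies. Under which convention?

A: Here the level is B3LYP-D3/TZVP in the gas phase and the energies are given in electronic energy, unless something else is named; a barrier is counted from the reactant as the data set optimised it on its own. The energies are the RGD1 data set's own, at B3LYP-D3/TZVP; the set assigned the saddle point to this reaction with a trained classifier and reports no path followed from it at a DFT level; bond orders and charges are ours, at B3LYP-D3(BJ)/def2-SVP on the data set's geometries. The calculation gives a 92.8 kcal/mol barrier in electronic energy at B3LYP-D3/TZVP in the gas phase (above the reactant as the data set optimised it on its own).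

B: And the two sides against each other?

A: The calculation gives a reaction energy of 40.4 kcal/mol in electronic energy at B3LYP-D3/TZVP in the gas phase (between the molecules of the two sides, each as the data set optimised it on its own). For the way back it gives a reverse barrier of 52.4 kcal/mol in electronic energy at B3LYP-D3/TZVP in the gas phase (above the separate products, each as the data set optimised it on its own).

B: Take the guesses one at a time. The height?

A: On the height, the blind forecast of 68.0 kcal/mol for the barrier in electronic energy at B3LYP-D3/TZVP in the gas phase (above the reactant as the data set optimised it on its own) came out 24.8 kcal/mol too low.

B: The place of the saddle point?

A: On that, the blind forecast that the transition state would be late does not hold: the transition state is central.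

B: The new bond to oxygen?

A: There the blind forecast of 1.95 Å for C5-O8 at the transition state came out 0.30 Å too long.

B: And the ester bond?

A: There the forecast of 2.05 Å for C4-O8 came out 0.36 Å too long.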